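Let us start with what you can read straight off the drawings. One partner is methanol, `[OH:3][CH3:6]`: the oxygen O3 carries the hydrogen H3, and the neighbouring carbon C6 carries H6. The second partner is `C/[N:5]=[N:1]\O`, a nitrogen-nitrogen double bond with a methyl group on N5 and a hydroxy group on N1. The products are formaldehyde, `[CH2:6]=[O:3]`, and `C[NH:5][NH:1]O`. Which bonds have to change? C6-H6 breaks and O3-H3 breaks. H6-N5 forms and H3-N1 forms. C6-O3 rises to a double bond, and N1-N5 drops to a single bond. Count the reacting atoms round the loop, C6, H6, N5, N1, H3 and O3, and you find a ring of six atoms at the transition state.

What would someone say who had only these drawings? The forecaster pictured H3 travelling as a proton to a nitrogen lone pair and H6 travelling as a hydride. It reasoned that H6 should become hydridic as the oxygen gives up its proton. The forecaster therefore expected the proton to go before the hydride, so that the path would run in two stages through one transition state with no intermediate. For H3 itself, the forecaster thought that O3-H3 would stretch while the hydrogen was still away from N1, and that H3-N1 would shorten only afterwards. On the height of the climb, the forecaster argued that breaking a bond from carbon to hydrogen should cost energy, that the acceptor should offer no special help, and that the cyclic relay should give some relief. With one transfer advanced and the other begun, the forecaster expected a transition state in the middle of the path.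

Now walk the path with me. Two conventions come before anything else. For energies, unless something else is named, an energy here is an electronic energy at B3LYP-D3(BJ)/def2-SVP in the gas phase, and a barrier is counted from the complex of the two partners. For the bonds, the bond orders are of Wiberg's kind, in the IAO basis.

Where do the two hydrogens stand in the middle of the stretch? Look at each one between its old partner and its new one: at 50% of the stretch of the path in which the bonds change the electronic energy at B3LYP-D3(BJ)/def2-SVP in the gas phase is 50.1 kcal/mol above the complex of the two partners, with H6-N5 at 1.30 Å (bond order 0.44), H3-N1 at 1.23 Å (0.49), C6-H6 at 1.35 Å (0.48), O3-H3 at 1.23 Å (0.40). Do the two breaking bonds keep pace? The calculation says that along the path O3-H3 and C6-H6 change together. For the two new bonds to nitrogen, along the path H3-N1 and H6-N5 change together. On the shape of the path, the blind forecast that the path would run in two stages does not hold: the path runs in one stage. On the sequence within the transfer of H3, the forecast that O3-H3 would change before H3-N1 along the path stays open: the calculation does not settle it.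

Where is the top? According to the calculation, the transition state lies at 52% of the stretch of the path in which the bonds change. On its position, the blind forecast that the transition state would be central holds: judged by how far the bond changes have come, the transition state is central.

How high is it? The calculation gives a barrier of 50.4 kcal/mol in electronic energy above the complex of the two partners at B3LYP-D3(BJ)/def2-SVP in the gas phase. A single-point energy on the same geometry gives a barrier of 58.3 kcal/mol in electronic energy above the complex of the two partners at ωB97M-V/def2-TZVP//B3LYP-D3(BJ)/def2-SVP in the gas phase. On the height, the blind forecast of 29.0 kcal/mol for the barrier in electronic energy above the complex of the two partners at B3LYP-D3(BJ)/def2-SVP in the gas phase came out 21.4 kcal/mol too low.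

Finally go to the product end and look at the same four distances once more, now with both hydrogens on the nitrogen side: at 99% of the stretch of the path in which the bonds change the electronic energy at B3LYP-D3(BJ)/def2-SVP in the gas phase is 34.0 kcal/mol above the complex of the two partners, with H6-N5 at 1.03 Å (bond order 0.84), H3-N1 at 1.03 Å (0.84), C6-H6 at 1.80 Å (0.07), O3-H3 at 1.80 Å (0.06).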